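One bond has to be made and one broken in `C[Si](C)(C)[C:2]([CH2:7][C@H:6](F)[CH:4]=[CH2:5])=[CH2:3]>>C[Si](C)(C)[C:2](=[CH2:7])[CH2:3][CH2:5]/[CH:4]=[CH:6]/F`: C5-C3 forms and C6-C7 breaks. In the reactant, C2 carries the trimethylsilyl group, is double-bonded to the methylene carbon C3 and is joined to C7. C7 is bonded to C6, which bears the fluorine and the alkene carbon C4, and C5 is the methylene end of that alkene. In the product, C4-C6 rises to a double bond, C7-C2 rises to a double bond, C5-C4 drops to a single bond and C2-C3 drops to a single bond. The fluorine stays on C6 and the trimethylsilyl group stays on C2. As drawn, from left to right, this step is a Cope rearrangement.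

At the saddle point, C2, C3, C5, C4, C6 and C7 form a ring of six atoms, in the chair shape. That saddle point and the minima on both sides were optimised at B3LYP-D3(BJ)/def2-SVP in the gas phase; every other level below is a single point on those geometries. How high is the barrier at the level of the geometry? What does a change of level do to that number on the same structures? And what becomes of the reaction energy?

In what comes next, unless the sentence names something else, read every energy as electronic energy at B3LYP-D3(BJ)/def2-SVP in the gas phase and every barrier as measured from the reactant at its lowest located minimum. The levels are taken in the order of their names, one change at a time where the names allow it. With the basis set kept, going from B3LYP-D3(BJ)/def2-SVP to B3LYP/def2-SVP//B3LYP-D3(BJ)/def2-SVP, in electronic energy in the gas phase, raises the barrier, counted from the reactant at its lowest located minimum, by 3.3 kcal/mol. With the basis set exchanged and the rest of the name kept, going from B3LYP-D3(BJ)/def2-SVP to B3LYP-D3(BJ)/6-31G(d)//B3LYP-D3(BJ)/def2-SVP, in electronic energy in the gas phase, moves the barrier, counted from the reactant at its lowest located minimum, by 0.3 kcal/mol: the two values count as about the same. Two levels remain, each with a new functional and a new basis set. For the one named first, going from B3LYP-D3(BJ)/def2-SVP to ωB97M-V/def2-TZVP//B3LYP-D3(BJ)/def2-SVP, in electronic energy in the gas phase, raises the barrier, counted from the reactant at its lowest located minimum, by 4.5 kcal/mol. For the other, going from B3LYP-D3(BJ)/def2-SVP to ωB97X-D/def2-TZVP//B3LYP-D3(BJ)/def2-SVP, in electronic energy in the gas phase, raises the barrier, counted from the reactant at its lowest located minimum, by 3.1 kcal/mol.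

Now the barriers themselves, in the same order. The step faces a barrier that comes to 34.7 kcal/mol in electronic energy above the reactant at its lowest located minimum at B3LYP-D3(BJ)/def2-SVP in the gas phase. Next in the order stands a barrier that comes to 38.0 kcal/mol in electronic energy above the reactant at its lowest located minimum at B3LYP/def2-SVP//B3LYP-D3(BJ)/def2-SVP in the gas phase. The level with the exchanged basis set has a barrier that comes to 34.4 kcal/mol in electronic energy above the reactant at its lowest located minimum at B3LYP-D3(BJ)/6-31G(d)//B3LYP-D3(BJ)/def2-SVP in the gas phase. The saddle point then carries a barrier that comes to 39.2 kcal/mol in electronic energy above the reactant at its lowest located minimum at ωB97M-V/def2-TZVP//B3LYP-D3(BJ)/def2-SVP in the gas phase. The last level in the order has a barrier that comes to 37.8 kcal/mol in electronic energy above the reactant at its lowest located minimum at ωB97X-D/def2-TZVP//B3LYP-D3(BJ)/def2-SVP in the gas phase.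

Now the reaction energies, in the same order again. The step carries a reaction energy of 2.6 kcal/mol in electronic energy between the reactant and the product, each at its lowest located minimum at B3LYP-D3(BJ)/def2-SVP in the gas phase. Next stands a reaction energy of 3.5 kcal/mol in electronic energy between the reactant and the product, each at its lowest located minimum at B3LYP/def2-SVP//B3LYP-D3(BJ)/def2-SVP in the gas phase. Then comes a reaction energy of 2.8 kcal/mol in electronic energy between the reactant and the product, each at its lowest located minimum at B3LYP-D3(BJ)/6-31G(d)//B3LYP-D3(BJ)/def2-SVP in the gas phase. The fourth level in the order has a reaction energy of 1.8 kcal/mol in electronic energy between the reactant and the product, each at its lowest located minimum at ωB97M-V/def2-TZVP//B3LYP-D3(BJ)/def2-SVP in the gas phase. The last level has a reaction energy of -0.2 kcal/mol in electronic energy between the reactant and the product, each at its lowest located minimum at ωB97X-D/def2-TZVP//B3LYP-D3(BJ)/def2-SVP in the gas phase.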